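`C[C:8]1=[C:6](C)[C@H:1](CC#N)[C:9]1=O`

Four carbons, C1, C6, C8 and C9, make up the ring of the reactant. C1 is a stereocentre and carries one hydrogen and a cyanomethyl group. C6 and C8 each carry a methyl group and are joined by the ring double bond. C9 is the carbonyl carbon, bonded to C8 on one side and to C1 on the other, so the carbon with the cyanomethyl group stands directly next to the carbonyl. The step as drawn is `C[C:8]1=[C:6](C)[C@H:1](CC#N)[C:9]1=O>>C[C:8](/[C:6](C)=[CH:1]/CC#N)=[C:9]=O`. As drawn, from left to right, this step is an electrocyclic ring opening of a cyclobutenone to a vinylketene. Reading the two sides against each other, C9-C1 breaks and the ring is lost. C9-C8 rises to a double bond and C8-C6 drops to a single bond, so C9 ends up between C8 and the oxygen in a ketene unit. C6-C1 rises to a double bond, and the open chain now has the cyanomethyl group and the hydrogen on the alkene carbon C1, with the two methyl groups still on C6 and C8. The saddle point and the minima on both sides were optimised at B3LYP-D3(BJ)/def2-SVP, and every other level named below is a single point on those geometries. How high is the barrier to this ring opening, and what is the energy of the product relative to the reactant? How far do these two numbers differ from level to level? Unless the sentence names something else, read every energy as electronic energy at B3LYP-D3(BJ)/def2-SVP in the gas phase and every barrier as measured from the reactant at its lowest located minimum. For the ring opening, the calculation gives a 27.8 kcal/mol barrier at B3LYP-D3(BJ)/def2-SVP in the gas phase, in electronic energy, above the reactant at its lowest located minimum. The two ends of the step are separated by a 5.2 kcal/mol reaction energy at B3LYP-D3(BJ)/def2-SVP in the gas phase, in electronic energy, between the reactant and the product, each at its lowest located minimum. The next level exchanges the basis set. Here the ring opening has a 28.1 kcal/mol barrier at B3LYP-D3(BJ)/6-31G(d)//B3LYP-D3(BJ)/def2-SVP in the gas phase, in electronic energy, above the reactant at its lowest located minimum. The ends of the step stand apart by a 6.2 kcal/mol reaction energy at B3LYP-D3(BJ)/6-31G(d)//B3LYP-D3(BJ)/def2-SVP in the gas phase, in electronic energy, between the reactant and the product, each at its lowest located minimum. Set against B3LYP-D3(BJ)/def2-SVP, B3LYP-D3(BJ)/6-31G(d)//B3LYP-D3(BJ)/def2-SVP moves the barrier, counted from the reactant at its lowest located minimum, by 0.3 kcal/mol: the two values count as about the same; both barriers are in electronic energy in the gas phase. Two levels remain, which differ from the two before in their functional and from each other in their basis set. The first of these gives the ring opening a 28.3 kcal/mol barrier at B3LYP/def2-SVP//B3LYP-D3(BJ)/def2-SVP in the gas phase, in electronic energy, above the reactant at its lowest located minimum. Its figure for the ends of the step is a 5.4 kcal/mol reaction energy at B3LYP/def2-SVP//B3LYP-D3(BJ)/def2-SVP in the gas phase, in electronic energy, between the reactant and the product, each at its lowest located minimum. Set against B3LYP-D3(BJ)/def2-SVP, B3LYP/def2-SVP//B3LYP-D3(BJ)/def2-SVP moves the barrier, counted from the reactant at its lowest located minimum, by 0.5 kcal/mol: the two values count as about the same; both barriers are in electronic energy in the gas phase. The last single point assigns the ring opening a 28.6 kcal/mol barrier at B3LYP/6-31G(d)//B3LYP-D3(BJ)/def2-SVP in the gas phase, in electronic energy, above the reactant at its lowest located minimum. Reactant and product are separated there by a 6.5 kcal/mol reaction energy at B3LYP/6-31G(d)//B3LYP-D3(BJ)/def2-SVP in the gas phase, in electronic energy, between the reactant and the product, each at its lowest located minimum. Set against B3LYP-D3(BJ)/def2-SVP, B3LYP/6-31G(d)//B3LYP-D3(BJ)/def2-SVP moves the barrier, counted from the reactant at its lowest located minimum, by 0.8 kcal/mol: the two values count as about the same; both barriers are in electronic energy in the gas phase.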